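How high is the barrier that holds the piperidine ring of this amide in its chair? The molecule is this one: `CC1(C)c2[nH]nc(NC(=O)c3ccc(F)cc3)c2CN1[C:5](=O)[CH:7]1[CH2:1][CH2:4][NH:8][CH2:3][CH2:6]1`. No bond forms or breaks: this is a piperidine ring passing out of its chair. The ring in question runs C6-C3-N8-C4-C1-C7 and is closed by the bond C7-C6. Both geometries and energies are those of OrbMol v2, which is a neural network potential.

The drawing opens on a pyrazole fused to a second nitrogen ring. That second ring carries a pair of methyl groups on the carbon to one side of its nitrogen and a methylene group on the other side. A carbon of the pyrazole bears an amide nitrogen, whose carbonyl leads to a benzene ring with fluorine opposite the carbonyl. The nitrogen of the fused ring is acylated by the carbonyl carbon C5, and C5 is bonded to C7, the sole ring carbon with a substituent. Its neighbours C1 and C6 are methylene groups, as are C4 and C3, and these last flank N8, which carries H8. The piperidine is tied to the rest of the molecule at C7 alone, and N8 stands across the ring from that point. What moves is the ring itself, with the acyl group riding on C7 and H8 riding on N8.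

The drawing leaves several matters open. Where do H8 and C5 point at the start? Is this chair the lower of the two? What shape does the ring reach? Does N8 alter its geometry on the way? How deep is the pucker at each stage?

In the chair, H8 on N8 is axial and C5 on C7 is axial. A chair stands at the start and a twist-boat at the end. The angle sum at N8 reads 330° in the transition state, against about 330° in the chair and about 330° in the twist-boat. The total pucker of the ring is 0.52 Å in the chair, 0.55 Å in the transition structure and 0.76 Å in the twist-boat.

Gas-phase electronic energy is meant, measured from the starting form. Out of the chair the ring passes over a barrier of 9.2 kcal/mol. The path began from one initial conformer. The end lies 3.9 kcal/mol above the start. The twist-boat then faces a barrier of 5.3 kcal/mol for the way back. The potential imitates ωB97M-V in def2-TZVPD. Whether this chair is the lower of the two was not computed. The step ends short of the other chair, which was not computed.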